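`[CoH:5]<-1(<-[P:6](C)(C)c2ccccc2)(<-[C-]#[O+])(<-[C-:2]#[O+])<-[CH:1](=[CH2:4]1)[C@@H]1OC(=N[C@H]1CO)/C=C/c1ccccc1`

The organic partner is an oxazoline ring bearing a styryl group and a hydroxymethyl group, and the vinyl group on that ring is held side-on by Co5 through C1 and C4. The step, from this cobalt hydride alkene complex to a cobalt alkyl complex, is `[CoH:5]<-1(<-[P:6](C)(C)c2ccccc2)(<-[C-]#[O+])(<-[C-:2]#[O+])<-[CH:1](=[CH2:4]1)[C@@H]1OC(=N[C@H]1CO)/C=C/c1ccccc1>>[Co:5](<-[P:6](C)(C)c1ccccc1)(<-[C-]#[O+])([CH2:4][CH2:1][C@H]1[C@H](CO)N=C(/C=C/c2ccccc2)O1)<-[C-:2]#[O+]`. An arrow in the drawing shows a ligand atom that lends electrons to the metal, and neighbouring carbons with arrows are held side-on as one unit. The source of energies and structures is a neural network potential, OrbMol v2; OrbMol v2 imitates ωB97M-V/def2-TZVPD, and a small network taught at that level on like steps corrected geometries and energies alike. In the starting complex Co5 carries dimethylphenylphosphine and two carbon monoxide ligands; H5 is bonded to the metal as well, and C2 is the carbon of one carbonyl ligand. The step is a hydride shift from cobalt to the inner carbon of a bound alkene. C1-H5 forms while Co5-H5 and Co5-C1 turn into an agostic contact. This is a single step of the cycle, from a complex treated as formed. In the final drawing, C4 is bonded to Co5 and C1 is a methylene group joining C4 to the oxazoline ring, while the phosphine and both carbonyl ligands remain on the metal.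

The drawing leaves several matters open. Which ligand stands beside H5 on Co5? At the start P6 stands beside H5 on Co5, and at the end it still stands beside H5. How does the alkene lie on the metal? At the start the alkene lies across the line from Co5 to H5, and at the saddle point it is still partly turned. Does H5 part from the metal once it reaches C1? It is not drawn, but at the end H5 and C1 are still held by Co5, an agostic contact. Which spin state applies? The complex was taken as a singlet at all three points. How wide was the search? One arrangement of the ligands was computed, and no other reactive group of the molecule was tried.

The shape comes next, beginning with the moving hydrogen. Co5-H5 is 1.47 Å at the start, 1.50 Å at the transition state and 1.74 Å at the end, and at the saddle point C1-H5 is 1.65 Å, at the end 1.17 Å. At the start Co5-C1 is 2.05 Å, at the transition state 2.11 Å, at the end 2.20 Å. At the start C1-C4 is 1.40 Å, at the transition state 1.41 Å, at the end 1.50 Å, and at the saddle point Co5-C4 is 2.05 Å, at the end 1.95 Å. The angle C4-Co5-H5 measures 87° at the saddle point, and the angle Co5-H5-C1 is 84° at the transition state. At the saddle point Co5-C2 comes to 1.76 Å; it is 1.81 Å at the start and 1.75 Å at the end.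

Energies are gas-phase electronic energy, measured from the first minimum. The hydride shift requires a climb of 12.8 kcal/mol to the saddle point. The barrier belongs to a single starting conformer. The electronic energies hold no zero-point energy, while a hydrogen moves in this step. Counted from the start, the final form is 5.2 kcal/mol higher. Which carbon ends on cobalt was set by the drawing and not found by the calculation.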